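The forecaster judged the reacting alkyne in `C#CCN1c2c(/C(C1=O)=C/c1cn(c3c1cccc3)C[C:3]#[CH:9])cccc2.C1CCC(CC1)[N:4]=[N+:2]=[N-:8]>>[n:8]1[n:2][n:4](C2CCCCC2)[cH:9][c:3]1Cn1c2ccccc2c(/C=C2/c3c(cccc3)N(CC#C)C2=O)c1` essentially unactivated. The forecaster saw the structures, the bonds that change, the method and what was asked, and no number. Read left to right, the step is a cycloaddition of an azide to a terminal alkyne that gives the 1,4-triazole. The substrate carries two terminal alkynes, one on the methylene group at the indole nitrogen and one on the methylene group at the amide nitrogen of the other ring system. Only the indole-side alkyne reacts as drawn. C3 carries the methylene group and C9 carries the hydrogen. Both become ring atoms of the triazole, and the bonds C9-N4 and C3-N8 form. The second alkyne stands unchanged in the product, and the cyclohexyl group stays on N4.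

The forecaster reasoned that the methylene group would leave the indole nitrogen only a mild inductive pull and no conjugation. It thought the oxindole-type alkylidene unit too remote to polarise the triple bond. The forecaster expected the barrier to resemble that of a simple alkyl azide with a propargyl-type alkyne. It reasoned that azide and alkyne would both have to bend, and that this distortion would be the main cost, only partly repaid by orbital interaction. The forecaster thought dispersion contact between the cyclohexyl ring and the large substrate might trim the barrier slightly. The forecaster pictured both new bonds forming in one transition state with no intermediate. It reasoned that the secondary cyclohexyl group on N4 would hinder approach at that end, even with an unhindered C9. It reasoned that the unencumbered N8 could approach C3 somewhat more closely despite the methylene substituent there. It expected C9-N4 to be the longer forming bond at the saddle point.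

Now the calculation. The origin of both energies and geometries is OrbMol v2, a neural network potential. The potential was built to copy ωB97M-V/def2-TZVPD. A small network trained on like steps at the potential's target DFT level corrected geometries and energies alike. Numbers mean gas-phase electronic energy, measured from the separate molecules. The computation shows a barrier of 17.2 kcal/mol. The blind forecast of 18.0 kcal/mol for the barrier lies 0.8 kcal/mol over the calculated value. Between the two sides of the equation stands a -80.8 kcal/mol reaction energy between the separated, relaxed molecules of both sides. The barrier rests on a single starting conformer.

How far the bonds have changed is the next matter. GFN2-xTB supplied both the charges and the Wiberg bond orders. The two forming bonds carry a bond order of 0.25 for C9-N4 at the saddle and a bond order of 0.25 for C3-N8. Beside them stand a bond order of 2.60 for C3-C9, a bond order of 1.48 for N4-N2 and a bond order of 2.08 for N2-N8. The optimised product has C9-N4 measuring 1.35 Å at the product end and C3-N8 measuring 1.35 Å at the path's end.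

Back at the transition state, the geometry shows a C9-N4 length of 2.13 Å in the transition state. The guess of 2.18 Å for C9-N4 is 0.05 Å longer than the calculated value. The other new bond appears in the same structure as C3-N8 measuring 2.17 Å in the transition structure. The guess of 2.13 Å for C3-N8 is 0.04 Å shorter than the calculated value.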